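`C=C/[CH:7]=[CH:2]\[CH:8]=[CH:1]/[CH2:9]C1CCC1>>C=C[CH2:7]/[CH:2]=[CH:8]\[CH:1]=[CH:9]\C1CCC1`

`C=C/[CH:7]=[CH:2]\[CH:8]=[CH:1]/[CH2:9]OC(F)(F)F>>C=C[CH2:7]/[CH:2]=[CH:8]\[CH:1]=[CH:9]\OC(F)(F)F`

As drawn, from left to right, either reaction is a [1,5]-sigmatropic hydrogen shift.

The one change between the two structures is the group on C9: a four-membered carbon ring joined through one ring carbon in the cyclobutyl member, and an oxygen bearing a trifluoromethyl group in the trifluoromethoxy member. Each reactant is an open chain of seven carbons with three conjugated double bonds. A terminal vinyl group is attached to C7, C7 is double-bonded to C2, C2 is singly bonded to C8, C8 is double-bonded to C1, and C1 is singly bonded to the methylene carbon C9, which holds the varied group and the migrating hydrogen H9. In both reactions H9-C9 breaks and H9-C7 forms. Along the five-carbon path from C9 to C7, C9-C1 and C8-C2 rise to double bonds, while C1-C8 and C2-C7 drop to single bonds. The varied group is bonded directly to a reacting atom, the carbon that loses the hydrogen. Each product has C7 as a methylene carbon between the vinyl group and a diene running C2, C8, C1, C9, with the cyclobutyl or trifluoromethoxy group on the diene terminus C9.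

Both members' barriers are counted from the reactant at its lowest located minimum; two barriers that lie 1.0 kcal/mol or less apart count as too close to call; the numbers compared are electronic energies at B3LYP-D3(BJ)/def2-SVP; the geometries come from the gas phase for both media.

In the gas phase one finds a barrier of 39.7 kcal/mol for the cyclobutyl member and of 36.7 kcal/mol for the trifluoromethoxy member; between the two lies a gap of 3.0 kcal/mol, the trifluoromethoxy member being the lower.

The cyclobutyl member's barrier stands at 40.2 kcal/mol and the trifluoromethoxy member's at 37.6 kcal/mol in a conductor-like polarizable continuum model of toluene, a gap of 2.6 kcal/mol with the trifluoromethoxy member as the lower.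

The cyclobutyl member's barrier moves by +0.5 kcal/mol from the gas phase to the conductor-like model of toluene, the trifluoromethoxy member's by +0.9 kcal/mol; the trifluoromethoxy member's barrier less the cyclobutyl member's makes a gap of -3.0 kcal/mol before the change and of -2.6 kcal/mol after, a move of 0.4 kcal/mol.

Taking the counted pairs of the class together, 243 pairs of 139 reactions, by size, the median move is 0.3 kcal/mol for a barrier and 0.1 kcal/mol for a gap, and eight gaps of ten move by 0.2 kcal/mol or less; of the 113 pairs whose gap is called in the gas phase, the order in the conductor-like model of toluene is the same in 109, the reverse in none and too close to call in 4; this pair is among those counted.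

Where a further pair of the class comes in, carry the gap over from the gas phase to the conductor-like model of toluene unchanged and allow 0.2 kcal/mol, which covers eight cases of ten; a barrier by itself moves by 0.3 kcal/mol in the median, at least twice as far as a gap (0.1 kcal/mol); what is counted is what the change of medium does to a pair's gap, not the error of the continuum model.

This pair's gap moves by 0.4 kcal/mol, beyond the allowance of 0.2 kcal/mol; the order of the two holds, with the trifluoromethoxy member the lower in the gas phase as in the conductor-like model of toluene.

How often such an estimate holds was counted on some computed cases of the class; for further cases it may hold less often.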